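The question is what number the barrier of this step comes to, and how that number moves with the kind of energy, the level of theory and the medium.

The reaction as drawn is `N#C[C:6]1=[C:4](c2ccoc2)[C@@H:2]2O[C@H:8]1[CH:5]=[CH:9]2>>N#C[C:6]#[C:4]c1ccoc1.o1[cH:2][cH:9][cH:5][cH:8]1`. The cyano group sits on C6 and a furan ring on C4, the two carbons of the C6-C4 double bond. An oxygen bridge links C2 and C8, and C9-C5 is the second double bond of the bicycle. C2-C4 and C8-C6 break, and C6-C4 rises to a triple bond, while the five-membered ring of C2, C9, C5, C8 and the oxygen becomes furan. As drawn, from left to right, this step is a retro-Diels-Alder loss of an alkyne from a 7-oxanorbornadiene to a furan.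

From the structures one would expect the breaking of these two bonds to free a tight bicyclic skeleton. The forecaster reasoned that the regained furan ring would already be felt at the saddle point. It argued that the cyano and furan groups would stabilise the emerging alkyne there. The forecaster concluded that the step should be easy. The forecaster thought that two sigma bonds would be traded for one pi bond plus the regained ring. It expected the step to be uphill in electronic energy.

For the numbers that answer the question, unless something else is named, an energy here is an electronic energy at ωB97M-V/def2-TZVP on geometries from B3LYP-D3(BJ)/def2-SVP in the gas phase, and a barrier is counted from the reactant at its lowest located minimum. On that footing the calculation gives a barrier in electronic energy above the reactant at its lowest located minimum at ωB97M-V/def2-TZVP//B3LYP-D3(BJ)/def2-SVP in the gas phase that comes to 41.4 kcal/mol. The blind forecast of 27.0 kcal/mol for the barrier in electronic energy above the reactant at its lowest located minimum at ωB97M-V/def2-TZVP//B3LYP-D3(BJ)/def2-SVP in the gas phase lies 14.4 kcal/mol under the calculated value.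

The kinds of energy come first. With zero-point energy comes a barrier in electronic energy with zero-point energy above the reactant at its lowest located minimum at ωB97M-V/def2-TZVP//B3LYP-D3(BJ)/def2-SVP in the gas phase that comes to 39.1 kcal/mol. Enthalpy brings a barrier in enthalpy above the reactant at its lowest located minimum at ωB97M-V/def2-TZVP//B3LYP-D3(BJ)/def2-SVP in the gas phase that comes to 39.6 kcal/mol. Free energy appears as a barrier in free energy (harmonic, 1 atm) above the reactant at its lowest located minimum at ωB97M-V/def2-TZVP//B3LYP-D3(BJ)/def2-SVP in the gas phase that comes to 37.9 kcal/mol, and treating the low modes after Grimme gives a barrier in free energy (low modes after Grimme, 1 atm) above the reactant at its lowest located minimum at ωB97M-V/def2-TZVP//B3LYP-D3(BJ)/def2-SVP in the gas phase that comes to 38.3 kcal/mol.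

The standard state of a free energy for a dissolved species is the reference concentration to which that free energy is referred. On that reference the harmonic treatment gives a barrier in free energy (harmonic, 1 M) above the reactant at its lowest located minimum at ωB97M-V/def2-TZVP//B3LYP-D3(BJ)/def2-SVP in the gas phase that comes to 37.9 kcal/mol. The treatment after Grimme gives a barrier in free energy (low modes after Grimme, 1 M) above the reactant at its lowest located minimum at ωB97M-V/def2-TZVP//B3LYP-D3(BJ)/def2-SVP in the gas phase that comes to 38.3 kcal/mol.

The level of theory is the next thing to vary. Keeping the structures of the saddle point and of the minima on both sides as B3LYP-D3(BJ)/def2-SVP gave them, the barrier in electronic energy above the reactant at its lowest located minimum in the gas phase is 34.4 kcal/mol at B3LYP-D3(BJ)/def2-SVP, 37.2 kcal/mol at M06-2X/def2-TZVP, 39.2 kcal/mol at PBE0-D3(BJ)/def2-TZVP and 41.4 kcal/mol at ωB97M-V/def2-TZVP. Set against the level of the geometry, in electronic energy in the gas phase, the change from B3LYP-D3(BJ)/def2-SVP to M06-2X/def2-TZVP//B3LYP-D3(BJ)/def2-SVP raises the barrier, counted from the reactant at its lowest located minimum, by 2.8 kcal/mol, and in electronic energy in the gas phase, the change from B3LYP-D3(BJ)/def2-SVP to PBE0-D3(BJ)/def2-TZVP//B3LYP-D3(BJ)/def2-SVP raises the barrier, counted from the reactant at its lowest located minimum, by 4.8 kcal/mol.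

Continuum solvent comes last in the comparison: going from the gas phase to a conductor-like polarizable continuum model of acetonitrile at B3LYP-D3(BJ)/def2-SVP, in electronic energy, moves the barrier, counted from the reactant at its lowest located minimum, by 0.5 kcal/mol, which counts as about the same, and going from the gas phase to the SMD (solvation model based on density) continuum model of acetonitrile at B3LYP-D3(BJ)/def2-SVP, in electronic energy, moves the barrier, counted from the reactant at its lowest located minimum, by 0.0 kcal/mol, which counts as about the same. For the second solvent, going from the gas phase to a conductor-like polarizable continuum model of toluene at B3LYP-D3(BJ)/def2-SVP, in electronic energy, moves the barrier, counted from the reactant at its lowest located minimum, by 0.2 kcal/mol, which counts as about the same, and going from the gas phase to the SMD (solvation model based on density) continuum model of toluene at B3LYP-D3(BJ)/def2-SVP, in electronic energy, moves the barrier, counted from the reactant at its lowest located minimum, by 0.2 kcal/mol, which counts as about the same.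

The step closes with a reaction energy in electronic energy between the minima at the two ends of the path at B3LYP-D3(BJ)/def2-SVP in the gas phase that comes to 8.8 kcal/mol. The end points also carry a reaction energy in electronic energy between the minima at the two ends of the path at ωB97M-V/def2-TZVP//B3LYP-D3(BJ)/def2-SVP in the gas phase that comes to 14.4 kcal/mol. The last figure is a reaction energy in electronic energy between the separate, relaxed molecules of the two sides at ωB97M-V/def2-TZVP//B3LYP-D3(BJ)/def2-SVP in the gas phase that comes to 19.0 kcal/mol. As to where the step leads, the blind forecast of 9.0 kcal/mol for the reaction energy in electronic energy between the separate, relaxed molecules of the two sides at ωB97M-V/def2-TZVP//B3LYP-D3(BJ)/def2-SVP in the gas phase lies 10.0 kcal/mol under the calculated value.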